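`[Pd+:1](<-[P:4](C(C)(C)C)(C(C)(C)C)c1ccccc1-c1ccccc1)([c:2]1cnc(CNc2cc3c(cc2)[nH]nc3)n1C)<-[OH:6][B-:5]([c:3]1ccc(F)cc1)(O)O`

A fluorophenyl ring sits on B5 through C3, while a methylated imidazole ring sits on Pd1 through C2 and carries, on a methylene and amine link, an indazole ring system. The step is drawn as `[Pd+:1](<-[P:4](C(C)(C)C)(C(C)(C)C)c1ccccc1-c1ccccc1)([c:2]1cnc(CNc2cc3c(cc2)[nH]nc3)n1C)<-[OH:6][B-:5]([c:3]1ccc(F)cc1)(O)O>>[Pd:1](<-[OH:6][B:5](O)O)(<-[P:4](C(C)(C)C)(c1c(-c2ccccc2)cccc1)C(C)(C)C)([c:3]1ccc(F)cc1)[c:2]1cnc(CNc2ccc3c(c2)cn[nH]3)n1C`. The step is the transmetalation of an aryl boronate to palladium. The phosphine is biphenylyl di-tert-butylphosphine, bound through P4. Three oxygens sit on B5: O6, which also bears a bond to Pd1, and a pair of hydroxyl groups. The energies and structures stem from OrbMol v2, a neural network potential. At the start C3 is bound to B5 and already reaches the fourth site on Pd1. This is a single step of the cycle, from a complex treated as formed. C3 leaves B5 for Pd1. The end form holds both aryl groups and P4 on Pd1, and O6 stays attached to Pd1 with boric acid as the group it belongs to. The drawing leaves several questions open. How far has C3 travelled at the saddle point? What happens to the geometry at B5? Which groups face each other around Pd1, and how do the bonds to P4, O6 and C2 respond? Pd1-C3 is 2.32 Å before the step, 2.14 Å at the saddle point and 2.03 Å after the step. Before the step C3-B5 is 1.65 Å, at the saddle point 1.96 Å. The total of the angles between the oxygens at B5 goes from 329° before the step to 342° in the transition state and to 360° after the step. Around Pd1, C3 faces P4 and O6 faces C2 at the transition state. At the saddle point the angle P4-Pd1-C3 is 176°, after the step 179°. At the saddle point Pd1-P4 comes to 2.37 Å; it is 2.31 Å before the step and 2.47 Å after the step. Before the step Pd1-O6 is 2.12 Å, at the saddle point 2.16 Å. Pd1-C2 keeps the value 1.98 Å from start to end. The potential stands in for ωB97M-V/def2-TZVPD. The energies of these three points complete the walk. Gas-phase electronic energy is meant, measured from the starting minimum. The transfer of C3 takes a climb of 6.4 kcal/mol to the saddle point. The barrier rests on one starting conformer. Counted from the start, the final form is 8.4 kcal/mol lower. The end form then faces a return barrier of 14.8 kcal/mol.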